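The groups at the reacting atoms can be read straight from the drawn reaction, `C=CC[N+:9](=[CH2:3])[O-:5].CC[C:4]#[CH:1]>>C=CC[N:9]1[CH2:3][C:4](CC)=[CH:1][O:5]1`. The left-hand partner, `C=CC[N+:9](=[CH2:3])[O-:5]`, carries an allyl group on N9, and that nitrogen bears a formal positive charge; O5, bonded to N9, bears the formal negative charge. C3 is a methylene end, doubly bonded to N9, with two hydrogens and no carbon substituent. The right-hand partner, `[CH:1]#[C:4]CC`, is an alkyne: its triple bond C4-C1 has an ethyl group on C4 and a hydrogen on C1. Each partner thus brings one alkyl-type group to the reacting centres: the allyl group on the nitrogen of the one, the ethyl group on a carbon of the other. As drawn, from left to right, this step is a 1,3-dipolar cycloaddition of a nitrone to an alkyne.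

The product, `C=CC[N:9]1[CH2:3][C:4](CC)=[CH:1][O:5]1`, carries no formal charges, and its ring has five atoms, in the sequence N9, C3, C4, C1, O5. Two bonds form on the way to it. The new bond C3-C4 joins the methylene carbon to the alkyne carbon that bears the ethyl group. The new bond O5-C1 joins the oxygen to the alkyne carbon that bears the hydrogen. C3-N9 drops to a single bond. C4-C1, a triple bond in the alkyne, is a double bond in the product. N9-O5 is drawn as a single bond on both sides.

The substituents stay where they were. The ethyl group remains on C4, which is now a ring carbon bonded to C3 and C1. The hydrogen remains on C1, which is now bonded to O5. C3 keeps its two hydrogens and stands between N9 and C4. The allyl group remains on N9, outside the ring, and its carbon-carbon double bond is drawn unchanged.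

A path was followed from the saddle point of this step down to both ends. At that saddle point, the reacting atoms C3, C4, C1, O5 and N9 form a ring of five atoms.

How far a bond has come means the share that it has made of its change in Wiberg bond order between the path's two ends; energies are electronic, at B3LYP-D3(BJ)/def2-SVP, in the gas phase, counted from the complex of the two partners. This step's barrier is 15.6 kcal/mol and its reaction energy -43.2 kcal/mol. At the saddle point C3-C4 measures 2.19 Å (bond order 0.34) and O5-C1 measures 2.14 Å (bond order 0.31). The 223 steps of its class, computed alike, have a median of 31% for how far the two forming bonds have come at the saddle point, and eight of ten lie between 28% and 33%; here it is 31% on the mean: this step lies inside that span. Cut in two at their median reaction energy, -43.3 kcal/mol, these steps part so: the more downhill half has its saddle points at a median of 29%, the other half at 32%: in this class the bonds have come less far at the saddle points of the more downhill steps; this step is of the less downhill half. Its class beside two others computed alike, in the order of their median reaction energies; each gives that median and the median of how far the bonds have come at the saddle points: this step's own class, 223 steps: -43.3 kcal/mol, 31%; 90 steps of the kind a Wolff rearrangement: -23.2 kcal/mol, 40%; 54 steps of the kind an ester pyrolysis (syn elimination of an acid from a carboxylic or carbonic ester): +9.6 kcal/mol, 53%. At the more reliable ωB97M-V/def2-TZVP the median reaction energy for the Wolff rearrangement would be about -33 kcal/mol in place of -23.2 kcal/mol.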